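`C[C:3](=O)[CH2:6]/[C:5](N)=[CH:8]\N`

A: Start with the groups. C3 is the carbonyl carbon of an acetyl group and sits on the methylene carbon C6, while C5 and C8 each carry an amino group: `C[C:3](=O)[CH2:6]/[C:5](N)=[CH:8]\N>>C[C:3](=O)[C@@H:8](N)[C:5](N)=[CH2:6]`.

B: Which bonds change?

A: C3-C8 forms and C6-C3 breaks, while C5-C8 drops to a single bond and C6-C5 rises to a double bond. At the transition state the reacting atoms form a ring of four atoms.

B: What should one expect from these structures?

A: The forecaster pictured a single transition state with C3 bridging C6 and C8. The forecaster reasoned that C3 could not overlap well with both ends at once. It also reasoned that the amino groups would lower the barrier somewhat. It judged the two sides comparable in energy, so the transition state should lie near the middle of the path.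

B: And the two bonds at C3?

A: The forecaster argued that C6-C3 would have to loosen before C3 could reach C8. C6-C3 should then change before C3-C8. Both changes were expected to run over one rise and fall, so the path should run in one stage.

B: What does the calculation say?

A: Unless something else is named, an energy here is an electronic energy at B3LYP-D3(BJ)/def2-SVP in the gas phase, and a barrier is counted from the minimum at the reactant end of the path. Also, charges are IAO charges and bond orders are Wiberg bond orders in the IAO basis.

B: Take C3 and C8 on the way up: how do they stand?

A: 27% into the stretch of the path in which the bonds change, the electronic energy at B3LYP-D3(BJ)/def2-SVP in the gas phase stands at 36.1 kcal/mol above the minimum at the reactant end of the path; C3-C8 is 2.14 Å long (bond order 0.25), C6-C3 is 1.66 Å long (0.86).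

B: Where does the transition state lie?

A: The transition state lies at 49% of the stretch of the path in which the bonds change. The blind forecast that the transition state would be central holds: judged by how far the bond changes have come, the transition state is central.

B: Which of C3-C8 and C6-C3 changes first?

A: C3-C8 is half changed at 44% of the stretch of the path in which the bonds change, and C6-C3 is half changed at 55% of that stretch. The blind forecast that C6-C3 would change before C3-C8 along the path has the numbers leaning against it: they put C3-C8 ahead, though not by enough on every measure for a firm call.

B: How high is the top of the path?

A: The calculation gives a barrier of 51.2 kcal/mol in electronic energy above the minimum at the reactant end of the path at B3LYP-D3(BJ)/def2-SVP in the gas phase. Beside it stands a barrier of 52.1 kcal/mol in electronic energy above the minimum at the reactant end of the path at ωB97M-V/def2-TZVP//B3LYP-D3(BJ)/def2-SVP in the gas phase. On the height, the blind forecast of 40.0 kcal/mol for the barrier in electronic energy above the minimum at the reactant end of the path at B3LYP-D3(BJ)/def2-SVP in the gas phase lies 11.2 kcal/mol under the calculated value.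

B: And the shape of the path?

A: The blind forecast that the path would run in one stage holds: the path runs in one stage.

B: Now look at C6 and C3 past the top.

A: 77% into the stretch of the path in which the bonds change, the electronic energy at B3LYP-D3(BJ)/def2-SVP in the gas phase stands at 32.5 kcal/mol above the minimum at the reactant end of the path; C3-C8 is 1.65 Å long (bond order 0.84), C6-C3 is 2.19 Å long (0.20). At 77% of that stretch the path is not yet at its end: the energy there lies 32.2 kcal/mol above the minimum at the product end of the path. The whole step comes to a reaction energy of 0.3 kcal/mol in electronic energy between the minima at the two ends of the path at B3LYP-D3(BJ)/def2-SVP in the gas phase.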